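Start with the drawing and see which groups sit where: `C[C:11]1=[C:9](c2c(F)c(F)c(F)c(F)c2F)[CH2:10][CH:1]=[CH:8][CH2:5]1>>C[c:11]1[c:9](-c2c(F)c(F)c(F)c(F)c2F)[cH:10][cH:1][cH:8][cH:5]1.[H][H]`. Two ring carbons carry the hydrogens that leave, C10 with H10 and C5 with H5. C10 stands next to C9, which bears the pentafluorophenyl ring, and C5 stands next to C11, which bears the methyl group. The ring as drawn has six members. Are C10 and C5 bonded to each other? No: they are joined through C9 and C11 one way round and through C1 and C8 the other way.

The step drawn here, read from left to right, is a loss of dihydrogen from a cyclohexa-1,4-diene to an arene.

What has to change? One bond forms, H10-H5, and two break, H10-C10 and C5-H5. The two hydrogens leave as one molecule, and the ring that held two separate double bonds ends as the arene ring.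

The saddle point and the minima on both sides were optimised at B3LYP-D3(BJ)/def2-SVP. Every other level in this case is a single point on those structures. So what is open? How high is the barrier at each level? How far does each value lie from the one at the level of the geometry? And what reaction energy does each level give?

Barriers are counted from the reactant at its lowest located minimum; unless something else is named they are given in electronic energy, in the gas phase, at B3LYP-D3(BJ)/def2-SVP. For the level of the geometry itself, the calculation finds a barrier in electronic energy above the reactant at its lowest located minimum at B3LYP-D3(BJ)/def2-SVP in the gas phase that comes to 46.1 kcal/mol.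

Now the single points, and keep them apart by name. First comes a barrier in electronic energy above the reactant at its lowest located minimum at ωB97M-V/def2-TZVP//B3LYP-D3(BJ)/def2-SVP in the gas phase that comes to 50.1 kcal/mol. The next level shares its basis set with that one and has a different functional. There you find a barrier in electronic energy above the reactant at its lowest located minimum at ωB97X-D/def2-TZVP//B3LYP-D3(BJ)/def2-SVP in the gas phase that comes to 51.8 kcal/mol. The third level keeps that functional and changes the basis set. It brings a barrier in electronic energy above the reactant at its lowest located minimum at ωB97X-D/6-311+G(d,p)//B3LYP-D3(BJ)/def2-SVP in the gas phase that comes to 52.0 kcal/mol.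

Now the two ends of the step. What separates the arene and dihydrogen from the diene? The level of the geometry gives a -0.2 kcal/mol reaction energy in electronic energy between the separate, relaxed molecules of the two sides at B3LYP-D3(BJ)/def2-SVP in the gas phase. In the order used above, the first single point brings a 2.6 kcal/mol reaction energy in electronic energy between the separate, relaxed molecules of the two sides at ωB97M-V/def2-TZVP//B3LYP-D3(BJ)/def2-SVP in the gas phase. Then comes a 2.9 kcal/mol reaction energy in electronic energy between the separate, relaxed molecules of the two sides at ωB97X-D/def2-TZVP//B3LYP-D3(BJ)/def2-SVP in the gas phase. The third single point yields a 3.7 kcal/mol reaction energy in electronic energy between the separate, relaxed molecules of the two sides at ωB97X-D/6-311+G(d,p)//B3LYP-D3(BJ)/def2-SVP in the gas phase.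

Back to the barrier: how large is the change from the level of the geometry to each single point? You take the levels in the same order once more. In electronic energy in the gas phase, the change from B3LYP-D3(BJ)/def2-SVP to ωB97M-V/def2-TZVP//B3LYP-D3(BJ)/def2-SVP raises the barrier, counted from the reactant at its lowest located minimum, by 4.0 kcal/mol. For the next level, in electronic energy in the gas phase, the change from B3LYP-D3(BJ)/def2-SVP to ωB97X-D/def2-TZVP//B3LYP-D3(BJ)/def2-SVP raises the barrier, counted from the reactant at its lowest located minimum, by 5.7 kcal/mol. For the third, in electronic energy in the gas phase, the change from B3LYP-D3(BJ)/def2-SVP to ωB97X-D/6-311+G(d,p)//B3LYP-D3(BJ)/def2-SVP raises the barrier, counted from the reactant at its lowest located minimum, by 5.9 kcal/mol.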